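The forecaster was handed the structures, the bonds that change, the level and the medium, and it saw no energy, no length and no charge from the calculation. What it could see was the drawn step: `CCCC[S:4]C.C1C[CH:5]([Br:6])C1>>CCCC[S@@+:4](C)[CH:5]1CCC1.[Br-:6]`. As drawn, from left to right, this step is a bimolecular alkylation of a sulfide by an alkyl halide to a sulfonium salt. Partner A is `CCCC[S:4]C`, which bears S4, and partner B is `[Br:6][CH:5]1CCC1`, which bears C5 and Br6.

Read it the way you would read any scheme on a whiteboard. Partner A is a sulfur carrying a butyl group and a methyl group. Partner B is a four-membered carbon ring with one bromine on it. The ring carbon that bears the bromine is C5. Two bonds change: S4-C5 forms and C5-Br6 breaks. Both partners are neutral as drawn, and the right-hand side is a sulfur cation with a bromide anion.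

The forecaster reasoned that the sulfur would come in from the side opposite the bromine. It judged that a sulfide of this kind should be a capable but unhurried attacker. The forecaster thought that attack on a carbon in so small a ring should be hard going. It expected the ring angle, squeezed from the outset, to resist the shape this carbon would need at the transition state. It also expected the neighbouring ring carbons and their hydrogens to get in the way of the incoming sulfur. The forecaster judged that bromide as a good leaving group should pay back part of that penalty. It concluded that the barrier should stand above that of a simple primary substrate.

The forecaster then turned to the geometry. It assumed that a neutral attacker at a secondary carbon should give a rather even transition state. It pictured the carbon-bromine bond stretched past its normal length. It expected the sulfur-carbon bond to be still long at that point. The forecaster argued that the ion pair should be favoured only a little in the continuum. It concluded that the transition state should sit midway along the path, clearly neither early nor late.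

Now for the calculation. Barriers are counted from the separated molecules; unless something else is named they are given in enthalpy, in a conductor-like polarizable continuum model of acetonitrile, at ωB97M-V/def2-TZVP//B3LYP-D3(BJ)/ma-def2-SVP (with p functions on hydrogen); the geometries were optimised in that medium too. Start with the orbitals of the two partners: the gap from the HOMO of partner B to the LUMO of partner A at B3LYP-D3(BJ)/ma-def2-SVP (with p functions on hydrogen), 7.8 eV, is larger than the gap from the HOMO of partner A to the LUMO of partner B at B3LYP-D3(BJ)/ma-def2-SVP (with p functions on hydrogen), 5.7 eV. For the price of reaching the transition state, the 0.1 kcal/mol of electronic energy to distort partner A, the 24.6 kcal/mol of electronic energy to distort partner B and the electronic interaction energy of -10.6 kcal/mol between them add up to the barrier of 14.1 kcal/mol in electronic energy above the separated molecules at B3LYP-D3(BJ)/ma-def2-SVP (with p functions on hydrogen) in a conductor-like polarizable continuum model of acetonitrile. For the step itself the calculation has a barrier in enthalpy above the separated molecules at ωB97M-V/def2-TZVP//B3LYP-D3(BJ)/ma-def2-SVP (with p functions on hydrogen) in a conductor-like polarizable continuum model of acetonitrile that comes to 21.0 kcal/mol. The blind forecast of 24.0 kcal/mol for the barrier in enthalpy above the separated molecules at ωB97M-V/def2-TZVP//B3LYP-D3(BJ)/ma-def2-SVP (with p functions on hydrogen) in a conductor-like polarizable continuum model of acetonitrile lies 3.0 kcal/mol over the calculated value. The step as a whole comes with a -6.7 kcal/mol reaction energy in enthalpy between the separate, relaxed molecules of the two sides at ωB97M-V/def2-TZVP//B3LYP-D3(BJ)/ma-def2-SVP (with p functions on hydrogen) in a conductor-like polarizable continuum model of acetonitrile.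

Next, the structure at the top of the climb, which has a single imaginary frequency of 344i cm-1. The three reacting atoms make an angle S4-C5-Br6 of 153° at the transition state. On the sulfur side the optimised structures have S4-C5 at 1.82 Å at the product end of the path and S4-C5 at 2.65 Å at the transition state. The forecast of 2.45 Å for S4-C5 is 0.20 Å shorter than the calculated value. The bromine side shows C5-Br6 at 1.99 Å at the reactant end of the path and C5-Br6 at 2.66 Å at the transition state. For this second bond, the forecast of 2.40 Å for C5-Br6 is 0.26 Å shorter than the calculated value.

What about the electrons? By bond order is meant the Wiberg bond order in the IAO basis, by charge the IAO charge, at B3LYP-D3(BJ)/ma-def2-SVP (with p functions on hydrogen). Br6 carries a charge of -0.16 e on Br6 at the reactant end of the path, then a charge of -0.71 e on Br6 at the transition state. S4 carries a charge of 0.03 e on S4 at the reactant end of the path, then a charge of 0.21 e on S4 at the transition state. Counted over whole molecules, partner A has given up 0.25 e of charge at the transition state, and partner B has taken up 0.25 e of charge at the transition state.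

That leaves the bonds themselves. The optimised structure has an S4-C5 bond order of 0.30 at the transition state and a C5-Br6 bond order of 0.37. S4-C5 has made 31% of its change in bond order, and C5-Br6 has made 61% of its change in bond order. On average the two forming and breaking bonds stand at 46% of their change in bond order. Along the path the bonds change in one stage. As for where the top of the climb sits on the path, the blind forecast that the transition state would be central holds: the transition state is central.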